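Two sulfur atoms stand at the centre of the reaction `N#C[S@@:1](=[O:2])[S:4][CH:3]1CCCC1>>N#C[S:1][OH:2].C1CC[C:3](=[S:4])C1`. S1 carries the cyano group and a doubly bonded O2, and a single bond joins it to S4. S4 is bonded to C3, one carbon of a ring of five carbons, and C3 also bears H3. The other four ring carbons are methylene groups. Read along the atoms, the chain runs O2, S1, S4, C3, H3, so O2 and H3 stand at its two ends. As drawn, from left to right, this step is a syn elimination of a thiosulfinate over five centres, giving a thiocarbonyl compound and a sulfenic acid.

Compare the two sides of the arrow. H3 has gone from C3 to O2: H3-O2 forms and H3-C3 breaks. S4-S1 breaks as well, which parts the molecule in two. C3-S4 rises to a double bond, and S1-O2 drops to a single bond. One fragment is `N#C[S:1][OH:2]`, in which S1 still holds the cyano group and O2 now holds the former H3. The other is `[S:4]=[C:3]1CCCC1`, in which the ring stays whole and S4 is bonded to C3 alone. The reacting atoms form a ring of five atoms at the transition state.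

Two conventions come in next: here the level is B3LYP-D3(BJ)/def2-SVP in the gas phase, energies are told in electronic energy and a barrier is measured from the minimum at the reactant end of the path, save where something else is named; by bond order is meant the Wiberg bond order in the IAO basis. The bonds to watch on the climb are H3-O2, H3-C3 and S4-S1. 25% of the way along the stretch of the path in which the bonds change, the electronic energy at B3LYP-D3(BJ)/def2-SVP in the gas phase lies 4.8 kcal/mol above the minimum at the reactant end of the path; H3-O2 measures 1.79 Å (bond order 0.08), H3-C3 measures 1.11 Å (0.84), S4-S1 measures 2.34 Å (0.66).

Where does the transition state lie? 68% of the stretch of the path in which the bonds change lies before the transition state. The three forming and breaking bonds have made 48% of their change in bond order at the transition state, on average: by that measure (under 40% early, over 60% late) it is central; where it lies on the way, in per cent of the stretch, is another measure. The path has a single stage.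

Turn to H3, bonded to C3 in the reactant and to O2 in the sulfenic acid, and to S4, bonded to S1 in the reactant. The bonds to read at the saddle point are H3-O2, H3-C3 and S4-S1. 68% of the way along the stretch of the path in which the bonds change, the electronic energy at B3LYP-D3(BJ)/def2-SVP in the gas phase lies 13.2 kcal/mol above the minimum at the reactant end of the path; H3-O2 measures 1.32 Å (bond order 0.36), H3-C3 measures 1.28 Å (0.51), S4-S1 measures 2.62 Å (0.37). From the point at 68% of that stretch the energy has 30.2 kcal/mol yet to fall to the minimum at the product end of the path. The step has a -17.0 kcal/mol reaction energy between the minima at the two ends of the path, in electronic energy at B3LYP-D3(BJ)/def2-SVP in the gas phase.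

How high is the barrier? The calculation finds a barrier that comes to 13.2 kcal/mol above the minimum at the reactant end of the path, in electronic energy at B3LYP-D3(BJ)/def2-SVP in the gas phase. Beside it stands a barrier that comes to 26.7 kcal/mol above the minimum at the reactant end of the path, in electronic energy at ωB97M-V/def2-TZVP//B3LYP-D3(BJ)/def2-SVP in the gas phase. A basis as small as def2-SVP describes oxidised sulfur poorly. On the same geometries the more reliable ωB97M-V/def2-TZVP gives this step a reaction energy of -5.9 kcal/mol.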